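`CO[C:9](=[S:1])[O:8][c:6]1ccc(C(F)(F)F)cc1`

C6-S1 has to be made and C6-O8 has to be broken, on the reaction as drawn: `CO[C:9](=[S:1])[O:8][c:6]1ccc(C(F)(F)F)cc1>>CO[C:9]([S:1][c:6]1ccc(C(F)(F)F)cc1)=[O:8]`. As drawn, from left to right, this step is a 1,3 shift of an aryl group from oxygen to sulfur in O-aryl thiono compounds.

The starting molecule is `CO[C:9](=[S:1])[O:8][c:6]1ccc(C(F)(F)F)cc1`, a thiono compound with three groups on one carbon. That carbon, C9, carries a methoxy group, a double bond to the sulfur S1 and a single bond to the oxygen O8. The oxygen O8 is the bridge to the aryl group: it links C9 to C6, a carbon of a six-membered benzene ring. The ring has one other substituent, a trifluoromethyl group, on the carbon straight across from C6. C6 bears no hydrogen, and its neighbours are two ring carbons and O8. S1 is a terminal atom, bonded to C9 alone. The atom that changes partner is the aryl carbon C6, and the two atoms on offer, O8 and S1, both sit on C9. C6-O8 breaks and C6-S1 forms. O8-C9 rises to a double bond, and C9-S1 drops to a single bond. The product is `CO[C:9](=[O:8])[S:1][c:6]1ccc(C(F)(F)F)cc1`. What is new in it is a carbonyl group at C9, with O8 as its oxygen, and a sulfur bridge, S1, between C9 and the aryl ring.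

The geometries come from B3LYP-D3(BJ)/def2-SVP; the barriers, electronic energies in the gas phase, count from the reactant at its lowest located minimum. 42.4 kcal/mol at B3LYP-D3(BJ)/def2-SVP, 40.2 kcal/mol at B3LYP-D3(BJ)/def2-TZVP: this step's barrier moves by -2.2 kcal/mol between the two. The moves of 253 steps computed alike in its class have the median -2.3 kcal/mol; eight of ten moves range from -2.5 kcal/mol to -1.9 kcal/mol: this step lies inside that span. For a next step of this class computed alike, add the class's median to its barrier at B3LYP-D3(BJ)/def2-SVP and allow 0.4 kcal/mol either way for the barrier at B3LYP-D3(BJ)/def2-TZVP: eight of ten or more of the steps counted came within the allowance. By themselves this step's two barriers differ by 2.2 kcal/mol; the sum with the median is 40.1 kcal/mol, 0.1 kcal/mol the distance left: within the allowance. This step is itself among the 253 steps counted.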